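`C[C:8]([C-:9](C#N)[N+:6](c1cccc(C(F)(F)F)c1)=[CH2:1])=[O:4]`

The bonds to watch are C1-O4, C9-C8, N6-C1 and C8-O4, and you can find all four in the step as drawn: `C[C:8]([C-:9](C#N)[N+:6](c1cccc(C(F)(F)F)c1)=[CH2:1])=[O:4]>>C[C:8]1=[C:9](C#N)[N:6](c2cccc(C(F)(F)F)c2)[CH2:1][O:4]1`. What has to be made? C1-O4 is the new bond, and it closes the ring. What happens to the others? N6-C1 drops to a single bond. C8-O4 drops to a single bond. C9-C8 rises to a double bond. Now look at the formal charges: the reactant has a plus on N6 and a minus on C9, and the product is drawn neutral. The ring of the product has five members. The step drawn here, read from left to right, is a ring closure of an acyl azomethine ylide to a 4-oxazoline.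

So far you have only read the drawing. Now for the questions it leaves open. How high is the barrier of this step? One saddle point can be quoted as several correct numbers, so which number do you mean when you say "the barrier"? Which kind of energy do you take, and from where do you start counting?

Let us fix the convention: what follows is electronic energy at ωB97M-V/def2-TZVP on geometries from B3LYP-D3(BJ)/def2-SVP in the gas phase, with each barrier counted from the reactant at its lowest located minimum, wherever nothing else is named. Your starting number is a barrier of 4.4 kcal/mol in electronic energy above the reactant at its lowest located minimum at ωB97M-V/def2-TZVP//B3LYP-D3(BJ)/def2-SVP in the gas phase.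

Now walk through the kinds of energy, one at a time. What happens when the vibrations enter through their zero-point term? With that term included, you have a barrier of 4.7 kcal/mol in electronic energy with zero-point energy above the reactant at its lowest located minimum at ωB97M-V/def2-TZVP//B3LYP-D3(BJ)/def2-SVP in the gas phase.

The enthalpy of activation is the enthalpy of the saddle point minus the enthalpy of the reactant. For this step you read a barrier of 4.2 kcal/mol in enthalpy above the reactant at its lowest located minimum at ωB97M-V/def2-TZVP//B3LYP-D3(BJ)/def2-SVP in the gas phase.

And free energy? With every mode treated as harmonic, the step stands at a barrier of 5.4 kcal/mol in free energy (harmonic, 1 atm) above the reactant at its lowest located minimum at ωB97M-V/def2-TZVP//B3LYP-D3(BJ)/def2-SVP in the gas phase. How far does this kind of energy move the barrier? At B3LYP-D3(BJ)/def2-SVP in the gas phase, free energy (harmonic, 1 atm) in place of electronic energy moves the barrier, counted from the reactant at its lowest located minimum, by 1.0 kcal/mol: the two values count as about the same.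

Now take the low modes. With their treatment replaced, you arrive at a barrier of 5.2 kcal/mol in free energy (low modes after Grimme, 1 atm) above the reactant at its lowest located minimum at ωB97M-V/def2-TZVP//B3LYP-D3(BJ)/def2-SVP in the gas phase.

One setting remains, the standard state. In the harmonic treatment, you now have a barrier of 5.4 kcal/mol in free energy (harmonic, 1 M) above the reactant at its lowest located minimum at ωB97M-V/def2-TZVP//B3LYP-D3(BJ)/def2-SVP in the gas phase. With the low modes handled the other way, the calculation gives a barrier of 5.2 kcal/mol in free energy (low modes after Grimme, 1 M) above the reactant at its lowest located minimum at ωB97M-V/def2-TZVP//B3LYP-D3(BJ)/def2-SVP in the gas phase.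

From where has all of this been counted? Every barrier so far starts at the reactant at its lowest located minimum. The minimum at the reactant end of the path is a starting point of its own, and counting from it you get a barrier of 4.4 kcal/mol in electronic energy above the minimum at the reactant end of the path at ωB97M-V/def2-TZVP//B3LYP-D3(BJ)/def2-SVP in the gas phase.

Where does the step lead?

The step has a reaction energy of -13.9 kcal/mol in electronic energy between the minima at the two ends of the path at ωB97M-V/def2-TZVP//B3LYP-D3(BJ)/def2-SVP in the gas phase.

The path shows a reaction energy of -10.0 kcal/mol in electronic energy between the minima at the two ends of the path at B3LYP-D3(BJ)/def2-SVP in the gas phase.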